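`C[Si](C)(C)O/[C:1](=[CH:9]/[CH:2]=[CH2:5])[CH:7]=[CH2:8]>>C[Si](C)(C)O[C:1]1=[CH:7][CH2:8][CH2:5][CH:2]=[CH:9]1`

`N#C/[C:1](=[CH:9]/[CH:2]=[CH2:5])[CH:7]=[CH2:8]>>N#C[C:1]1=[CH:7][CH2:8][CH2:5][CH:2]=[CH:9]1`

The two reactions shown share their class: either one, taken from left to right as drawn, is a 6 pi electrocyclic ring closure.

One swap separates these two: the trimethylsiloxy member has the trimethylsiloxy group on C1, bound through its oxygen, and the cyano member has the cyano group there, bound through its carbon. The rest of these notes on the drawing goes for both members. Left-hand side: an open chain of six carbons, running C8, C7, C1, C9, C2, C5, with three double bonds, at C7-C8, C9-C1 and C5-C2. Right-hand side: a six-membered carbon ring with two double bonds. The two chain ends, C5 and C8, are joined on the right: C5-C8 is the new bond, and it closes the ring. That is the one connection between atoms that the left-hand side lacks, and no connection is gone. What is gone is the double bonds of the chain: C7-C8, C9-C1 and C5-C2 each drop to a single bond, while C1-C7 and C2-C9 each rise to a double bond. The changed group sits on C1 on both sides, so directly on an atom whose bonds change. Along the carbon frame, C1 stands two bonds from C8 and three bonds from C5, the atoms of the new bond.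

Gas phase and electronic energy are common to the four reaction energies; at neither level is a structure relaxed again: reactants and products stand as optimised at B3LYP-D3(BJ)/def2-SVP; right-hand side less left-hand side, taken between the reactant and the product, each at its lowest located minimum: that is either member's reaction energy; reaction energies are ranked with their signs, the more negative being the lower, and not ranked at 1.0 kcal/mol or less apart.

Taken at B3LYP/def2-SVP, the reaction energy is -15.7 kcal/mol in the trimethylsiloxy member's case and -16.2 kcal/mol in the cyano member's, 0.5 kcal/mol from each other: no lower member is named.

For the reaction energy at B3LYP-D3(BJ)/def2-SVP the calculation returns -16.0 kcal/mol for the trimethylsiloxy member and -17.4 kcal/mol for the cyano member; the difference comes to 1.4 kcal/mol, and the lower value belongs to the cyano member.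

The difference, the cyano member's reaction energy less the trimethylsiloxy member's, is what a formal exchange would cost or give: the cyano member's reaction forwards together with the trimethylsiloxy member's backwards.

As the level changes, the trimethylsiloxy member's reaction energy shifts by -0.3 kcal/mol, the cyano member's by -1.2 kcal/mol: the difference goes from -0.5 kcal/mol to -1.4 kcal/mol, a change of 0.9 kcal/mol.

In this class, where 108 pairs of 88 reactions are counted, a pair's difference changes by a median of 0.4 kcal/mol, against 1.0 kcal/mol for a reaction energy alone, both as sizes; in eight pairs out of ten the change is 1.0 kcal/mol or less; 78 pairs can be ranked at B3LYP/def2-SVP, and at B3LYP-D3(BJ)/def2-SVP the ranking is unchanged in 75, reversed in none and lost, as too close, in 3; this pair was itself counted.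

If the pair is a new one of this class, the difference at B3LYP-D3(BJ)/def2-SVP can be put equal to the one at B3LYP/def2-SVP, a rule that is off by 1.0 kcal/mol or less eight times out of ten; the ranking is kept in 75 of 78 ranked pairs; single reaction energies are shifted at least twice as much, 1.0 kcal/mol against 0.4 kcal/mol in the median; the 1.0 kcal/mol reflects how the differences scatter, not how accurate either level is.

Held against that rule, this pair's difference changes by 0.9 kcal/mol, within the rule's 1.0 kcal/mol; at B3LYP/def2-SVP no lower member can be named, while at B3LYP-D3(BJ)/def2-SVP the cyano member lies lower.

How often such an estimate holds was counted on some computed cases of the class; for further cases it may hold less often.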